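`C[C@@H:2]1[C:4](Cl)=[CH:3][CH2:5][S:7]1(=O)=O>>C/[CH:2]=[C:4](\Cl)[CH:3]=[CH2:5].O=[S:7]=O`

`C[C@@H:2]1[C:4](C(F)(F)F)=[CH:3][CH2:5][S:7]1(=O)=O>>C/[CH:2]=[C:4](\C(F)(F)F)[CH:3]=[CH2:5].O=[S:7]=O`

The pair shown is made of two reactions of a single class: from left to right as drawn, a cheletropic loss of sulfur dioxide from a 3-sulfolene to a diene each time.

The same five-membered ring skeleton stands on the left-hand side of the chloro member and of the trifluoromethyl member: four carbons and one sulfur, with two oxygens on the sulfur, one ring double bond and a methyl group on a ring carbon. The right-hand side of each reaction holds two separate molecules, an open-chain diene and sulfur dioxide. In both members, C2-S7 and C5-S7 break, and the ring is gone. No bond joins two atoms that stand apart on the left-hand side. Within the carbon chain, C2-C4 rises to a double bond, C3-C5 rises to a double bond, and C4-C3 drops to a single bond. The chain of the diene runs C2, C4, C3, C5, with C5 as its methylene end. The one group changed is the substituent on C4: a chlorine atom in the chloro member, a trifluoromethyl group in the trifluoromethyl member. On the left-hand side it sits on a ring carbon whose bonds to C2 and C3 both change, and C2 is bonded to S7. On the right-hand side it sits on the same atom, C4, an inner carbon of the diene.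

Reaction energies are ranked with their signs, the more negative being the lower, and not ranked at 1.0 kcal/mol or less apart; one definition serves both members: right-hand side less left-hand side, taken between the separate, relaxed molecules of the two sides; at neither level is a structure relaxed again: reactants and products stand as optimised at B3LYP-D3(BJ)/def2-SVP; gas phase and electronic energy are common to the four reaction energies.

The reaction energies at M06-2X/def2-TZVP are 14.7 kcal/mol (the chloro member) and 18.6 kcal/mol (the trifluoromethyl member); the difference comes to 3.9 kcal/mol, and the lower value belongs to the chloro member.

Taken at ωB97M-V/def2-TZVP, the reaction energy is 15.4 kcal/mol in the chloro member's case and 19.5 kcal/mol in the trifluoromethyl member's: a difference of 4.1 kcal/mol, and the chloro member lies lower.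

Subtracting the chloro member's reaction energy from the trifluoromethyl member's gives the energy of a formal exchange: the trifluoromethyl member's reaction forwards, the chloro member's backwards.

As the level changes, the chloro member's reaction energy shifts by +0.7 kcal/mol, the trifluoromethyl member's by +0.9 kcal/mol: the difference goes from +3.9 kcal/mol to +4.1 kcal/mol, a change of 0.2 kcal/mol.

Within the class (397 counted pairs from 293 reactions), the median shift of a reaction energy is 0.9 kcal/mol in size, the median change of a difference 0.2 kcal/mol; eight in ten differences change by 0.5 kcal/mol or less; ranking is possible at M06-2X/def2-TZVP for 300 pairs: at ωB97M-V/def2-TZVP the ranking comes out the same in 285, opposite in none, too close to call in 15; that count includes this pair.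

Given a further pair from this class, no correction is applied: the difference at M06-2X/def2-TZVP is taken over at ωB97M-V/def2-TZVP, and eight times out of ten that misses by 0.5 kcal/mol or less; in 285 of the 300 ranked pairs the lower member stays the same; one reaction energy alone shifts by 0.9 kcal/mol in the median, at least double the 0.2 kcal/mol of a difference; the counts compare one setting with the other and give no verdict on either level.

Held against that rule, this pair's difference changes by 0.2 kcal/mol, within the rule's 0.5 kcal/mol; the chloro member stays the lower member, at M06-2X/def2-TZVP and at ωB97M-V/def2-TZVP.

How often such an estimate holds was counted on some computed cases of the class; for further cases it may hold less often.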